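`C[S:2]Cc1ccccc1Cl.CC(=O)[CH2:7][Br:9]`

Notes to self on this one. What's drawn: S2 is a sulfide sulfur with a methyl group on one side and a benzyl group on the other, and that benzyl ring has a chlorine on the carbon next to the one bearing the methylene. C7 is a methylene carbon sitting between a ketone carbonyl and Br9.

The reaction as drawn: `C[S:2]Cc1ccccc1Cl.CC(=O)[CH2:7][Br:9]>>CC(=O)[CH2:7][S@@+:2](C)Cc1ccccc1Cl.[Br-:9]`.

The step drawn here, read from left to right, is a bimolecular alkylation of a sulfide by an alkyl halide to a sulfonium salt.

S2-C7 forms and C7-Br9 breaks. On the right, S2 bears three carbons and a positive formal charge, and Br9 stands alone as bromide with a negative formal charge. C7 keeps its two hydrogens and its bond to the carbonyl carbon.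

From these structures one would expect a soft, polarisable sulfur to suit C7 well. The forecaster reasoned that the neighbouring carbonyl would make C7 a good electrophile and would lower the barrier. It also expected the cost of separating charge to push the other way. The forecaster inferred its barrier estimate from those opposing effects. The forecaster pictured a single displacement, with no intermediate and no shoulder on the way. A central transition state was expected as well. The forecaster reasoned that C7-Br9 would have to stretch before S2-C7 gained strength. It concluded that C7-Br9 would be the earlier of the two to change.

Conventions for these notes: the level is B3LYP-D3(BJ)/ma-def2-SVP (with p functions on hydrogen) in a conductor-like polarizable continuum model of acetonitrile and the energies are given in electronic energy, unless something else is named; a barrier is counted from the complex of the two partners; the geometries were optimised in that medium too. The bond orders are of Wiberg's kind, in the IAO basis.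

Where does the transition state lie? The transition state comes at 48% of the stretch of the path in which the bonds change. The bonds to look at are S2-C7 and C7-Br9: 48% into the stretch of the path in which the bonds change, the electronic energy at B3LYP-D3(BJ)/ma-def2-SVP (with p functions on hydrogen) in a conductor-like polarizable continuum model of acetonitrile stands at 11.4 kcal/mol above the complex of the two partners; S2-C7 is 2.43 Å long (bond order 0.40), C7-Br9 is 2.48 Å long (0.44).

The blind forecast that the transition state would be central holds: the two forming and breaking bonds have made 47% of their change in bond order at the transition state, on average: by that measure (under 40% early, over 60% late) it is central; where it lies on the way, in per cent of the stretch, is another measure.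

On the shape of the profile, the blind forecast that the path would run in one stage holds: the path runs in one stage.

How high is the climb? The calculation finds a barrier in electronic energy above the complex of the two partners at ωB97M-V/def2-TZVP//B3LYP-D3(BJ)/ma-def2-SVP (with p functions on hydrogen) in a conductor-like polarizable continuum model of acetonitrile that comes to 18.1 kcal/mol. Next to it stands a barrier in electronic energy above the complex of the two partners at B3LYP-D3(BJ)/ma-def2-SVP (with p functions on hydrogen) in a conductor-like polarizable continuum model of acetonitrile that comes to 11.4 kcal/mol. The blind forecast of 14.0 kcal/mol for the barrier in electronic energy above the complex of the two partners at B3LYP-D3(BJ)/ma-def2-SVP (with p functions on hydrogen) in a conductor-like polarizable continuum model of acetonitrile lies 2.6 kcal/mol over the calculated value.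

Do the two bonds change together or one after the other? The blind forecast that C7-Br9 would change before S2-C7 along the path has the numbers leaning in its favour: the bond orders at the transition state put C7-Br9 ahead, though the lead is not wide enough on every measure for a firm call.

Then S2-C7 and C7-Br9 once more: 95% into the stretch of the path in which the bonds change, the electronic energy at B3LYP-D3(BJ)/ma-def2-SVP (with p functions on hydrogen) in a conductor-like polarizable continuum model of acetonitrile stands at 0.2 kcal/mol below the complex of the two partners; S2-C7 is 1.94 Å long (bond order 0.87), C7-Br9 is 2.91 Å long (0.06).

At 95% of that stretch the path is not yet at its end: the energy there lies 4.9 kcal/mol above the minimum at the product end of the path. The calculation gives a reaction energy in electronic energy between the minima at the two ends of the path at B3LYP-D3(BJ)/ma-def2-SVP (with p functions on hydrogen) in a conductor-like polarizable continuum model of acetonitrile that comes to -5.1 kcal/mol.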